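For the reaction `C[C@@H:9]1[CH:1]=[C:5](C2CC2)[CH2:3][N:8]=[N:7]1>>C/[CH:9]=[CH:1]\[C:5](C1CC1)=[CH2:3].[N:8]#[N:7]`, which bonds change and how high is the barrier?

C9 carries a methyl group and one hydrogen, and it is the one stereocentre of the reactant. C1, next to it, carries a single hydrogen. C5 carries the cyclopropyl group, and C3 beside it is a methylene carbon. N7 is bonded to C9, N8 is bonded to C3, and the two nitrogens are joined to each other by a double bond. The reactant is thus a six-membered ring, closed through the nitrogen pair, with a second double bond between C1 and C5.

Now compare the two sides of the arrow. On the right the nitrogen pair stands alone as dinitrogen, so both bonds that tie it to the carbon chain must go: C9-N7 breaks and C3-N8 breaks. No bond forms between atoms that are apart in the reactant. The ring opens into two fragments, a chain of four carbons in the order C9, C1, C5, C3, and the pair of nitrogens.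

The carbons at the two ends of that chain make up their bonds within it: C9-C1 rises to a double bond and C5-C3 rises to a double bond. C1-C5 drops to a single bond. N8-N7 gains a third bond and becomes the triple bond of dinitrogen. Going round the ring, every one of its six bonds changes.

The carbon fragment is a diene with C1-C5 between its two double bonds. The double bond C9-C1 is drawn cis, with the methyl group and C5 on the same side. C9 is a stereocentre in the reactant and a doubly bonded carbon in the product. The methyl and cyclopropyl groups stay where they are, on C9 and C5. The height of the barrier comes from the calculation.

Each number in a solvent rests on single points at the gas-phase geometries, in electronic energy at B3LYP-D3(BJ)/def2-SVP, and is set against the gas phase; the barrier is counted from the minimum at the reactant end of the path; up to 0.5 kcal/mol counts as about the same. The calculation gives a barrier of 13.4 kcal/mol in the gas phase. The conductor-like model raises the barrier by 2.3 kcal/mol in acetonitrile and raises it by 1.3 kcal/mol in toluene. SMD raises the barrier by 3.0 kcal/mol in acetonitrile and raises it by 1.6 kcal/mol in toluene. The two continuum models part most for acetonitrile: SMD gives a barrier 0.7 kcal/mol higher than the conductor-like model. The charges are IAO charges. As drawn, C9 is the ring carbon with the methyl group, C1 its neighbour with one hydrogen, C5 the carbon with the cyclopropyl group, C3 the methylene carbon, and N7 and N8 the two ring nitrogens; C9-N7 and C3-N8 break, C9-C1 and C5-C3 rise to double bonds, C1-C5 drops to a single bond, and N8-N7 becomes a triple bond. At the transition state the labelled atoms bear about as much charge, signs aside, as at the reactant end of the path: within 0.10 e. In every 100 of the 8,461 steps computed alike whose labelled atoms bear about as much charge, signs aside, at the transition state, within 0.10 e, acetonitrile in the conductor-like model lowers the barrier in 54, raises it in 13 and leaves it about the same in 33: this step belongs to the 13 with the higher barrier; in SMD acetonitrile raises this step's barrier.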